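The reactant `[H]/[N:2]=[CH:1]/[C:6](=C)[C:4](C)(O)[NH2:3]` carries an imine at one end: N2 is doubly bonded to C1, and C1 is joined to C6, which also bears a terminal methylene group through a double bond. C6 is singly bonded to C4, a saturated carbon that holds a methyl group, a hydroxyl group and the amino nitrogen N3. One of the hydrogens on N3 is H3. Counting round from H3 through N3, C4, C6, C1 and N2 gives six atoms, and these form the ring of the transition state. The products are `[H]/[N:3]=[C:4](\C)O` and `C=[C:6]=[CH:1][NH2:2]`. To reach them, N2-H3 forms, N3-H3 breaks and C4-C6 breaks. As drawn, C4-N3 rises to a double bond, C1-C6 rises to a double bond, and N2-C1 drops to a single bond.

What would one expect from the structures alone? The forecaster reasoned that the hydroxyl and amino groups on C4 should feed electron density into the carbon that gives up its partner, and that the methyl group should help in the same sense. It reasoned that this should ease the stretching of the carbon-carbon bond, so that the expected barrier was set below what it thought usual for fragmentations of this type. The forecaster argued that cleaving a carbon-carbon single bond and making a cumulated diene should cost energy overall, so the transition state should be late. For the hydrogen, the forecaster pictured the bond to the donor nitrogen lengthening before the bond to the acceptor nitrogen becomes short, so it expected the donor bond to change earlier. The forecaster thought that hydrogen transfer and carbon-carbon cleavage would pass over a single saddle, so it expected a single stage.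

Two conventions are needed for following the path. On energies, unless something else is named, an energy here is an electronic energy at B3LYP-D3(BJ)/def2-SVP in the gas phase, and a barrier is counted from the minimum at the reactant end of the path. On bonding, by bond order is meant the Wiberg bond order in the IAO basis.

The place to look at in the middle of the path is the gap between C4 and C6, alongside the position of H3 between its two nitrogens: at 51% of the stretch of the path in which the bonds change the electronic energy at B3LYP-D3(BJ)/def2-SVP in the gas phase is 39.9 kcal/mol above the minimum at the reactant end of the path, with N2-H3 at 1.49 Å (bond order 0.24), N3-H3 at 1.09 Å (0.66), C4-C6 at 2.12 Å (0.48). Where does the top of the profile lie? According to the calculation, the transition state comes at 59% of the stretch of the path in which the bonds change. The climb comes out as a barrier of 43.3 kcal/mol in electronic energy above the minimum at the reactant end of the path at B3LYP-D3(BJ)/def2-SVP in the gas phase. On the same geometries the calculation also gives a barrier of 50.8 kcal/mol in electronic energy above the minimum at the reactant end of the path at ωB97M-V/def2-TZVP//B3LYP-D3(BJ)/def2-SVP in the gas phase. On the height: the blind forecast of 37.0 kcal/mol for the barrier in electronic energy above the minimum at the reactant end of the path at B3LYP-D3(BJ)/def2-SVP in the gas phase came out 6.3 kcal/mol too low. On the position of the saddle point: the blind forecast that the transition state would be late does not hold: judged by how far the bond changes have come, the transition state is central.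

How does H3 pass from one nitrogen to the other? On the sequence: the forecast that N3-H3 would change before N2-H3 along the path does not hold: along the path N3-H3 and N2-H3 change together.

Beyond the saddle point the thing to check is where H3 now stands and what is left between the two fragments: at 76% of the stretch of the path in which the bonds change the electronic energy at B3LYP-D3(BJ)/def2-SVP in the gas phase is 37.3 kcal/mol above the minimum at the reactant end of the path, with N2-H3 at 1.07 Å (bond order 0.73), N3-H3 at 1.61 Å (0.18), C4-C6 at 2.28 Å (0.17). On the shape of the profile: the blind forecast that the path would run in one stage holds: the path runs in one stage.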